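Which bonds have to be made and broken in `C[C:9](=[O:1])[SiH2:8]c1ccccc1F>>C[C:9][O:1][SiH2:8]c1ccccc1F`? As drawn, from left to right, this step is a 1,2-shift of silicon from carbon to oxygen in an acylsilane. Si8-O1 is the new bond that forms, Si8-C9 is the bond that breaks, and C9-O1 drops to a single bond. On the left, C9 is a carbonyl carbon with three neighbours: a methyl group, O1 through a double bond, and Si8 through a single bond. Si8 carries two hydrogens and a benzene ring, and that ring has a fluorine on the carbon next to the one bonded to silicon. O1 has C9 as its one neighbour here. On the right, O1 is a bridging oxygen, singly bonded to both C9 and Si8. C9 has two neighbours, the methyl group and O1, and carries no hydrogen, which makes the product a carbene. The structures are the gas-phase ones throughout, and a solvent model is laid on them in single-point calculations; barriers are heights above the reactant at its lowest located minimum; barriers are told in electronic energy, at B3LYP-D3(BJ)/def2-SVP. The barrier of this step is 37.7 kcal/mol in the gas phase, 37.9 kcal/mol in a conductor-like polarizable continuum model of toluene: the change of medium shifts the barrier by +0.2 kcal/mol. With 105 steps of this class counted, the median of the shifts is +0.5 kcal/mol, and +0.1 kcal/mol to +0.9 kcal/mol is the span of eight in ten; this step belongs to those counted and lies within that span. Should a further step of the class come up, to get the barrier in the conductor-like model of toluene, add 0.5 kcal/mol to the one in the gas phase; the margin on that is 0.4 kcal/mol, the span's greatest distance from the median; the margin tells how well the one medium's barrier can stand in for the other's, nothing on the continuum model's accuracy; with 0.4 kcal/mol of margin on 0.5 kcal/mol, eight cases of ten share the sign of the shift, while its size runs from +0.1 kcal/mol to +0.9 kcal/mol. This step's barrier by the rule is 37.7 kcal/mol plus 0.5 kcal/mol, which is 38.2 kcal/mol; the calculation in the conductor-like model of toluene gives 37.9 kcal/mol, and that leaves 0.3 kcal/mol, inside the margin; the barrier in the gas phase, left as it is, lies 0.2 kcal/mol from the value computed in the conductor-like model of toluene: nearer than the rule's estimate. B3LYP-D3(BJ)/def2-SVP puts this step's gas-phase barrier too high: on the same geometries ωB97M-V/def2-TZVP gives 30.3 kcal/mol.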